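How high is the barrier of this step, when one saddle point can be quoted as so many numbers?

Start with the drawing: `FC(F)(F)[C:6]([CH:9]=[CH2:2])=[CH2:8].Fc1ccc(C[CH:7]=[O:5])cc1>>Fc1ccc(C[C@@H:7]2[CH2:8][C:6](C(F)(F)F)=[CH:9][CH2:2][O:5]2)cc1`. In the diene the trifluoromethyl group sits on C6, right next to the methylene end C8, while C9 links C6 to the other methylene end, C2. In the aldehyde, C7 carries O5 and a methylene group bonded to a para-fluorophenyl ring. Two bonds form, C8-C7 and C2-O5, and a ring of six atoms closes. C6-C9 rises to a double bond, while C8-C6, C9-C2 and C7-O5 each drop to a single bond.

As drawn, from left to right, this step is a hetero-Diels-Alder reaction of a diene with a heterodienophile.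

The forecaster reasoned that the strong carbon-oxygen pi bond would make the aldehyde a poor partner. It reasoned that the trifluoromethyl group would not help the reaction and might add slightly to the barrier. The forecaster reasoned that two pi bonds would give way to two sigma bonds, and it expected the product to lie below the separated molecules. It thought the release would be smaller than in an all-carbon case since one new bond would join carbon to oxygen.

To put numbers on this, the level is ωB97M-V/def2-TZVP//B3LYP-D3(BJ)/def2-SVP in the gas phase, the energies are given in electronic energy and a barrier is counted from the separated molecules, unless something else is named. For this saddle point the calculation finds a 24.0 kcal/mol barrier at ωB97M-V/def2-TZVP//B3LYP-D3(BJ)/def2-SVP in the gas phase, in electronic energy, above the separated molecules. The blind forecast of 28.0 kcal/mol for the barrier in electronic energy above the separated molecules at ωB97M-V/def2-TZVP//B3LYP-D3(BJ)/def2-SVP in the gas phase turned out 4.0 kcal/mol too high.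

Now take the kinds of energy in turn. With zero-point energy the same saddle point has a 26.0 kcal/mol barrier at ωB97M-V/def2-TZVP//B3LYP-D3(BJ)/def2-SVP in the gas phase, in electronic energy with zero-point energy, above the separated molecules. Enthalpy comes next, with a 25.0 kcal/mol barrier at ωB97M-V/def2-TZVP//B3LYP-D3(BJ)/def2-SVP in the gas phase, in enthalpy, above the separated molecules. Free energy brings a 39.7 kcal/mol barrier at ωB97M-V/def2-TZVP//B3LYP-D3(BJ)/def2-SVP in the gas phase, in free energy (harmonic, 1 atm), above the separated molecules.

In the treatment after Grimme, each vibration's entropy lies between that of a harmonic oscillator and that of a free rotor, the softer the vibration the closer to the rotor, while zero-point energy and enthalpy stay harmonic.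

That treatment yields a 40.8 kcal/mol barrier at ωB97M-V/def2-TZVP//B3LYP-D3(BJ)/def2-SVP in the gas phase, in free energy (low modes after Grimme, 1 atm), above the separated molecules. A change of standard state leads to a 38.9 kcal/mol barrier at ωB97M-V/def2-TZVP//B3LYP-D3(BJ)/def2-SVP in the gas phase, in free energy (low modes after Grimme, 1 M), above the separated molecules. The harmonic treatment at that standard state has a 37.8 kcal/mol barrier at ωB97M-V/def2-TZVP//B3LYP-D3(BJ)/def2-SVP in the gas phase, in free energy (harmonic, 1 M), above the separated molecules.

Every count so far began at the separated molecules. The two partners also form a complex, and that minimum is a second place to begin. From there the calculation has a 29.4 kcal/mol barrier at ωB97M-V/def2-TZVP//B3LYP-D3(BJ)/def2-SVP in the gas phase, in electronic energy, above the complex of the two partners. The same zero also carries a 32.8 kcal/mol barrier at ωB97M-V/def2-TZVP//B3LYP-D3(BJ)/def2-SVP in the gas phase, in free energy (low modes after Grimme, 1 atm), above the complex of the two partners. Counted from the complex of the two partners the barrier in electronic energy at B3LYP-D3(BJ)/def2-SVP in the gas phase is 8.3 kcal/mol higher than counted from the separated molecules. The depth of the complex is no sharp number here: in a double-zeta basis close partners borrow each other's basis functions, and that lowers both the complex and the transition state by a few kcal/mol against the separated molecules.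

Now for where the step leads. The path closes with a reaction energy of -26.4 kcal/mol at ωB97M-V/def2-TZVP//B3LYP-D3(BJ)/def2-SVP in the gas phase, in electronic energy, between the minima at the two ends of the path. Its companion is a reaction energy of -23.9 kcal/mol at B3LYP-D3(BJ)/def2-SVP in the gas phase, in electronic energy, between the minima at the two ends of the path. The calculation also has a reaction energy of -31.8 kcal/mol at ωB97M-V/def2-TZVP//B3LYP-D3(BJ)/def2-SVP in the gas phase, in electronic energy, between the separate, relaxed molecules of the two sides. The blind forecast of -21.0 kcal/mol for the reaction energy in electronic energy between the separate, relaxed molecules of the two sides at ωB97M-V/def2-TZVP//B3LYP-D3(BJ)/def2-SVP in the gas phase turned out 10.8 kcal/mol too high.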